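Read the labels in `C=C/[CH:9]=[N+:8](/C)[O-:4].CC/[CH:7]=[CH:1]/C=O>>C=C[C@@H:9]1[N:8](C)[O:4][C@@H:7](CC)[C@@H:1]1C=O`. In the left-hand molecule, C9 carries a vinyl group and a hydrogen and is double-bonded to N8, which bears a methyl group and O4; N8 has the formal positive charge and O4 the formal negative one. In the other molecule, C7 carries an ethyl group and C1 a formyl group, and a double bond joins these two carbons.

The step drawn here, read from left to right, is a 1,3-dipolar cycloaddition of a nitrone to an alkene.

Two bonds form, C9-C1 and O4-C7. C9-N8 drops to a single bond, and C1-C7 drops to a single bond. The product holds a ring of five atoms: C9, N8, O4, C7 and C1. The vinyl, ethyl and formyl groups remain on that ring, on C9, C7 and C1. The saddle point taken up here is the exo one, s-trans at the carbonyl group on C1.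

How high is this saddle point, and which of several correct figures goes by the name of barrier? What follows is electronic energy at ωB97M-V/def2-TZVP on geometries from B3LYP-D3(BJ)/def2-SVP in the gas phase, with each barrier counted from the separated molecules, wherever nothing else is named. In these terms the calculation arrives at a barrier of 11.9 kcal/mol at ωB97M-V/def2-TZVP//B3LYP-D3(BJ)/def2-SVP in the gas phase, in electronic energy, above the separated molecules.

What happens to that figure with zero-point energy? The computed climb comes to a barrier of 13.1 kcal/mol at ωB97M-V/def2-TZVP//B3LYP-D3(BJ)/def2-SVP in the gas phase, in electronic energy with zero-point energy, above the separated molecules. Going from electronic energy to electronic energy with zero-point energy at B3LYP-D3(BJ)/def2-SVP in the gas phase raises the barrier, counted from the separated molecules, by 1.2 kcal/mol.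

And enthalpy? Here the saddle point stands at a barrier of 12.5 kcal/mol at ωB97M-V/def2-TZVP//B3LYP-D3(BJ)/def2-SVP in the gas phase, in enthalpy, above the separated molecules. Going from electronic energy to enthalpy at B3LYP-D3(BJ)/def2-SVP in the gas phase moves the barrier, counted from the separated molecules, by 0.6 kcal/mol: the two values count as about the same.

The free energy of activation is the difference in Gibbs free energy between the transition state and the reactants in their standard state, the quantity that enters the rate constant. For this step the calculation comes to a barrier of 26.4 kcal/mol at ωB97M-V/def2-TZVP//B3LYP-D3(BJ)/def2-SVP in the gas phase, in free energy (harmonic, 1 atm), above the separated molecules. Going from electronic energy to free energy (harmonic, 1 atm) at B3LYP-D3(BJ)/def2-SVP in the gas phase raises the barrier, counted from the separated molecules, by 14.5 kcal/mol.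

How much hangs on the low modes of vibration? With those modes handled after Grimme, the saddle point stands at a barrier of 27.0 kcal/mol at ωB97M-V/def2-TZVP//B3LYP-D3(BJ)/def2-SVP in the gas phase, in free energy (low modes after Grimme, 1 atm), above the separated molecules. Going from electronic energy to free energy (low modes after Grimme, 1 atm) at B3LYP-D3(BJ)/def2-SVP in the gas phase raises the barrier, counted from the separated molecules, by 15.1 kcal/mol.

What remains is the standard state. The harmonic treatment then yields a barrier of 24.5 kcal/mol at ωB97M-V/def2-TZVP//B3LYP-D3(BJ)/def2-SVP in the gas phase, in free energy (harmonic, 1 M), above the separated molecules. Going from electronic energy to free energy (harmonic, 1 M) at B3LYP-D3(BJ)/def2-SVP in the gas phase raises the barrier, counted from the separated molecules, by 12.6 kcal/mol. With the low modes after Grimme, the computed figure is a barrier of 25.1 kcal/mol at ωB97M-V/def2-TZVP//B3LYP-D3(BJ)/def2-SVP in the gas phase, in free energy (low modes after Grimme, 1 M), above the separated molecules. Going from electronic energy to free energy (low modes after Grimme, 1 M) at B3LYP-D3(BJ)/def2-SVP in the gas phase raises the barrier, counted from the separated molecules, by 13.2 kcal/mol.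

Where does the step lead?

The step ends at a reaction energy of -16.7 kcal/mol at ωB97M-V/def2-TZVP//B3LYP-D3(BJ)/def2-SVP in the gas phase, in electronic energy, between the minima at the two ends of the path.

It also shows a reaction energy of -7.8 kcal/mol at B3LYP-D3(BJ)/def2-SVP in the gas phase, in electronic energy, between the minima at the two ends of the path.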